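`C/[N:8]=[CH:9]/[O:7][C:5](=O)c1ccccc1`

N8-C5 has to be made and O7-C5 has to be broken in `C/[N:8]=[CH:9]/[O:7][C:5](=O)c1ccccc1>>C[N:8]([CH:9]=[O:7])[C:5](=O)c1ccccc1`. The step drawn here, read from left to right, is a Mumm rearrangement. The reactant is one open-chain molecule, and the product is an isomer of it. In the reactant, N8 carries a methyl group and is joined to C9 by a double bond. C9 bears one hydrogen and is joined to O7 by a single bond. O7 in turn links C9 to C5, the carbonyl carbon of a benzoyl group, whose phenyl ring and carbonyl oxygen both stand on C5. The atoms N8, C9, O7 and C5 form a chain, with N8 and C5 at its two ends, so the new bond joins the ends of that chain. On the product side, C9-O7 rises to a double bond and C9-N8 drops to a single bond. C9, with its hydrogen, is now the carbon of a formyl group, and O7 is the carbonyl oxygen of that group. N8 bears three groups, the methyl, the formyl and the benzoyl group, and the product is an imide, with the carbonyl carbons C5 and C9 on one nitrogen. One set of geometries, optimised at B3LYP-D3(BJ)/def2-SVP, serves both levels; electronic energies in the gas phase are used throughout; reaction energies are differences between the reactant and the product, each at its lowest located minimum. At B3LYP-D3(BJ)/def2-SVP this step's reaction energy is -19.6 kcal/mol; at B3LYP-D3(BJ)/def2-TZVP it is -18.8 kcal/mol: the reaction energy shifts by +0.8 kcal/mol. Among the 147 steps counted for this class, the same change of level shifts the reaction energy by +2.1 kcal/mol in the median, by +1.2 kcal/mol to +2.8 kcal/mol in eight of ten; among those counted, this step lies under that span. Given a further step of the class, its reaction energy at B3LYP-D3(BJ)/def2-SVP plus 2.1 kcal/mol stands for the one at B3LYP-D3(BJ)/def2-TZVP, allowing 0.9 kcal/mol, as far as that span reaches from the median; it is the shift's spread that the margin measures: how near either level comes to the true value is another matter. This step by the rule: -19.6 kcal/mol plus 2.1 kcal/mol comes to -17.5 kcal/mol; the value computed at B3LYP-D3(BJ)/def2-TZVP is -18.8 kcal/mol; the difference, 1.3 kcal/mol, is outside the margin.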